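Put yourself in the forecaster's seat. What could it see? The structures of both molecules, the bonds that change, the level, the medium and the question asked. What stayed hidden? Every number of the calculation.

The step drawn here, read from left to right, is a 1,3-dipolar cycloaddition of a nitrile imine to an alkene. Partner A is `C[N-:3][N+:7]#[C:9]C(F)(F)F`, which bears N3, N7 and C9, and partner B is `[CH2:5]=[CH:1]OC(=O)OC`, which bears C1 and C5. Now read the drawing with me. In partner A, N3 carries a methyl group and a formal negative charge, N7 carries a formal positive charge, and C9 carries a trifluoromethyl group. In partner B, C1 carries the carbonate oxygen and C5 is the methylene end of the double bond. Two bonds form, C9-C5 and N3-C1, and the product holds a five-membered ring.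

What would you make of that, with only these structures in front of you? The forecaster reasoned that the carbonate oxygen would push electron density toward C5 and make C5 the nucleophilic end of the alkene. The forecaster thought that the trifluoromethyl group would make C9 the electrophilic end of the dipole. It expected N3 to be the nucleophilic end there. The forecaster concluded that the C9-C5 distance at the transition state should be noticeably shorter than the N3-C1 distance. The forecaster assumed that the dipole would be a reactive one. It expected the electron-poor end to reinforce the match with the alkene, and it fixed its figure for the barrier from that. A strongly exothermic step was expected, with two strong sigma bonds replacing pi bonds. The forecaster inferred that the transition state should be early, with long forming bonds.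

Now to the calculation, and to geometry. Take the new bond at C5. The optimised structure has C9-C5 measuring 2.30 Å at the transition state, and the path ends with C9-C5 measuring 1.51 Å at the product end of the path. The blind forecast of 2.15 Å for C9-C5 at the transition state is 0.15 Å shorter than the calculated value and counts as a hit.

What about the other new bond, N3-C1? Here the calculation shows N3-C1 measuring 2.54 Å, and the path ends with N3-C1 measuring 1.45 Å at the product end of the path. The blind forecast of 2.50 Å for N3-C1 at the transition state is 0.04 Å shorter than the calculated value and counts as a hit.

Next come the bond orders. Charges are IAO charges and bond orders are Wiberg bond orders in the IAO basis, at B3LYP-D3(BJ)/def2-SVP. The two forming bonds come in with C9-C5 with a bond order of 0.24 at the transition state and N3-C1 with a bond order of 0.16. The other three bonds on the list show C9-N7 with a bond order of 1.98, C5-C1 with a bond order of 1.68 and N3-N7 with a bond order of 1.55. On average the two forming bonds stand at 19% of their change in bond order. Where does that place the saddle point along the path? The blind forecast that the transition state would be early holds: the transition state is early.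

What does all this cost in energy? The level is ωB97M-V/def2-TZVP//B3LYP-D3(BJ)/def2-SVP in the gas phase and the energies are given in enthalpy, unless something else is named; a barrier is counted from the separated molecules. Which partner pays for reaching that shape? The electronic distortion energy of partner B at B3LYP-D3(BJ)/def2-SVP in the gas phase, 2.2 kcal/mol, is smaller than that of partner A, 10.5 kcal/mol. Their contact at that point brings an electronic interaction energy of -12.9 kcal/mol between the two distorted partners at the transition state at B3LYP-D3(BJ)/def2-SVP in the gas phase. The full step, from the two molecules to the ring, comes with a reaction energy in enthalpy between the separate, relaxed molecules of the two sides at ωB97M-V/def2-TZVP//B3LYP-D3(BJ)/def2-SVP in the gas phase that comes to -75.7 kcal/mol.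

The climb itself is the last thing to ask about. With the saddle point and the minima on both sides kept as optimised at B3LYP-D3(BJ)/def2-SVP, the barrier in enthalpy above the separated molecules in the gas phase comes to 3.8 kcal/mol at B3LYP-D3(BJ)/def2-TZVP, 3.4 kcal/mol at PBE0-D3(BJ)/def2-TZVP, 4.5 kcal/mol at ωB97X-D/6-311+G(d,p) and 5.5 kcal/mol at ωB97M-V/def2-TZVP. The blind forecast of 11.0 kcal/mol for the barrier in enthalpy above the separated molecules at ωB97M-V/def2-TZVP//B3LYP-D3(BJ)/def2-SVP in the gas phase lies 5.5 kcal/mol over the calculated value.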